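How high is the barrier for `CN(C)C(=O)[CH:9]=[N+:4]=[N-:3].C1COC([C:5]#[CH:2])O1>>CN(C)C(=O)[C@@H:9]1[N:4]=[N:3][CH:2]=[C:5]1C1OCCO1`, and what does its transition state look like?

On seeing nothing but these structures the forecaster reasoned that the acetal ring on C5 would leave the triple bond neither strongly activated nor deactivated. Before following that thought further, let us read the drawing slowly, atom by atom. As drawn, from left to right, this step is a 1,3-dipolar cycloaddition of a diazo compound to an alkyne. Partner A is `CN(C)C(=O)[CH:9]=[N+:4]=[N-:3]`, which bears N3, N4 and C9, and partner B is `[CH:2]#[C:5]C1OCCO1`, which bears C2 and C5. C9 carries the dimethylamide group and one hydrogen, C5 carries the acetal ring, and C2 is the alkyne end with its hydrogen. Two bonds form, C9-C5 and N3-C2, and they close a ring of five atoms: C2, C5, C9, N4 and N3. On the way C5-C2 drops to a double bond and C9-N4 drops to a single bond.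

Now back to the reasoning from the structures. The forecaster reasoned that the dimethylamide group on C9 would withdraw some electron density from the dipole. It expected this alkyne to react only with considerable effort. The forecaster assumed that a free energy counted from the complex would still pay for lost residual motion. It argued that the climb would also have to pay for bending the linear alkyne and the dipole toward the ring geometry. From this the forecaster inferred a figure for the barrier.

The geometry came next in the same reasoning. The forecaster reasoned that the carbon end of a diazo dipole would be the more strongly bonding terminus. It expected C9-C5 to be the shorter of the two forming bonds at the saddle point, with N3-C2 the longer. The forecaster argued that both distances would stay long beside the final bonds. It concluded that this would be an early transition state.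

Now for the calculation: what follows is free energy (harmonic, 1 atm) at B3LYP-D3(BJ)/def2-TZVP on geometries from B3LYP-D3(BJ)/def2-SVP in the gas phase, with each barrier counted from the complex of the two partners, wherever nothing else is named. We begin with your first question, the height of the climb. Across the methods tried, with the saddle point and the minima on both sides kept as optimised at B3LYP-D3(BJ)/def2-SVP, the barrier in free energy (harmonic, 1 atm) above the complex of the two partners in the gas phase comes to 23.0 kcal/mol at B3LYP-D3(BJ)/def2-SVP, 21.6 kcal/mol at B3LYP-D3(BJ)/6-31G(d), 25.6 kcal/mol at ωB97X-D/def2-SVP, 28.0 kcal/mol at ωB97X-D/def2-TZVP and 24.9 kcal/mol at B3LYP-D3(BJ)/def2-TZVP. The blind forecast of 25.0 kcal/mol for the barrier in free energy (harmonic, 1 atm) above the complex of the two partners at B3LYP-D3(BJ)/def2-TZVP//B3LYP-D3(BJ)/def2-SVP in the gas phase turned out 0.1 kcal/mol too high, which counts as a hit. Does a continuum around the molecules move that barrier? At B3LYP-D3(BJ)/def2-SVP, in electronic energy, the SMD (solvation model based on density) continuum model of acetonitrile in place of the gas phase moves the barrier, counted from the complex of the two partners, by 0.2 kcal/mol: the two values count as about the same. For the other solvent, at B3LYP-D3(BJ)/def2-SVP, in electronic energy, the SMD (solvation model based on density) continuum model of toluene in place of the gas phase moves the barrier, counted from the complex of the two partners, by 0.1 kcal/mol: the two values count as about the same. Between the complex and the ring, the path comes to a reaction energy of -31.4 kcal/mol at B3LYP-D3(BJ)/def2-TZVP//B3LYP-D3(BJ)/def2-SVP in the gas phase, in free energy (harmonic, 1 atm), between the minima at the two ends of the path.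

Your second question concerns the saddle point itself, so let us look at how the path passes through it. Along the path the bonds change in one stage. Two lengths come next, and we take them one bond at a time. The optimised structure has C9-C5 measuring 2.26 Å at the transition state. The forecast of 2.25 Å for C9-C5 turned out 0.01 Å too short, which counts as a hit. Turning to the bond between nitrogen and the alkyne end, the same structure has N3-C2 measuring 2.22 Å. The forecast of 2.40 Å for N3-C2 turned out 0.18 Å too long. For comparison, the finished ring has C9-C5 measuring 1.49 Å at the product end of the path and N3-C2 measuring 1.43 Å.

Next come the frontier orbitals of the two partners. The gap from the HOMO of partner A to the LUMO of partner B at B3LYP-D3(BJ)/def2-SVP, 7.0 eV, is larger than the gap from the HOMO of partner B to the LUMO of partner A at B3LYP-D3(BJ)/def2-SVP, 5.6 eV. To see how the electrons have moved at the saddle point, we need one more convention: bond orders are Wiberg bond orders in the IAO basis and charges are IAO charges, at B3LYP-D3(BJ)/def2-SVP. How much charge has passed between the partners? Partner A has given up 0.09 e of charge at the transition state, and partner B has taken up 0.09 e of charge at the transition state. What do the new bonds look like at that point? The bond order of C9-C5 at the transition state, 0.30, and that of N3-C2, 0.30, are about the same. The bonds that the partners brought with them carry a bond order of 1.27 for C9-N4 at the transition state, a bond order of 2.54 for C5-C2 and a bond order of 2.31 for N4-N3.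

How far along the path does that place the structure? C9-C5 has made 30% of its change in bond order, and N3-C2 has made 27% of its change in bond order. C9-C5 and N3-C2 are about equally far along at the transition state. On average the two forming bonds stand at 28% of their change in bond order at the transition state. The blind forecast that the transition state would be early holds: this is an early transition state. With the geometries unchanged, a better level, ωB97M-V/def2-TZVP, gives this step a reaction energy of -39.3 kcal/mol in free energy.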